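The step `CC(C)C[C:5](=[CH2:4])[CH-:2][N+:1]#[C:7]C>>CC(C)C[C:5]1=[CH:2][N:1]=[C:7](C)[CH2:4]1` carries an isobutyl group on C5 and a methyl group on C7, while C4 bears two hydrogens, C2 one and N1 none. As drawn, from left to right, this step is a 1,5-electrocyclisation of a C-vinyl nitrile ylide.

What links these atoms in the reactant? They form an open chain that runs C4, C5, C2, N1, C7. C4 is a terminal methylene carbon, double-bonded to C5. C5 is joined to C2 by a single bond. C2 carries the formal negative charge and is bonded to N1. N1 carries the formal positive charge and is triple-bonded to C7. The two formal charges cancel, and the molecule as a whole is neutral. The isobutyl group is joined to C5 through its methylene carbon.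

Where does the new bond form? C4 and C7 stand at the two ends of the chain and are unbonded in the reactant. C7-C4 forms, and this is the one new sigma bond of the step.

What becomes of the multiple bonds? C5-C4 drops to a single bond. C2-C5 rises to a double bond. C7-N1, a triple bond as drawn in the reactant, is a double bond as drawn in the product.

What is new in the product? It is a five-membered ring of four carbons and one nitrogen, and it carries no formal charges. C4 is now a ring methylene group between C5 and C7, C7 bears its methyl group and C5 its isobutyl group.

On geometries from B3LYP-D3(BJ)/def2-SVP throughout: electronic energies in the gas phase, with barriers from the reactant at its lowest located minimum. -3.1 kcal/mol: by so much this step's barrier moves from B3LYP-D3(BJ)/def2-SVP, 13.3 kcal/mol, to ωB97M-V/def2-TZVP, 10.2 kcal/mol. Over 39 steps of the class, computed alike, that change has a median of -2.7 kcal/mol; its middle eight tenths run from -3.3 kcal/mol to -2.3 kcal/mol: this step lies inside that span. In eight of ten or more of these steps the class's median, added to the barrier at B3LYP-D3(BJ)/def2-SVP, gave the barrier at ωB97M-V/def2-TZVP to within 0.6 kcal/mol: on a next step of the class computed alike allow for that much. For this step the sum is 10.6 kcal/mol and the barrier at ωB97M-V/def2-TZVP 10.2 kcal/mol: 0.4 kcal/mol apart, within the allowance; taken as it is, the barrier at B3LYP-D3(BJ)/def2-SVP misses that at ωB97M-V/def2-TZVP by 3.1 kcal/mol; this step is one of the 39 steps counted.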